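Student: How high is the barrier when dinitrogen adds to the hydroxy epoxide, and what does the saddle point look like?

Tutor: Let us begin with a forecaster who saw only the drawings. The forecaster thought of dinitrogen as an exceptionally poor partner at both of its atoms. It reasoned that the triple bond would be very strong. It also held that neither nitrogen should attack a saturated methylene carbon readily or pick up a hydroxyl hydrogen readily. The forecaster argued that a strong carbon-carbon bond would have to be stretched before any new bonding to nitrogen could pay anything back. The forecaster concluded that the barrier should be very high. The forecaster pictured a transition state that would lie late. It expected the ring carbon-carbon bond to be substantially broken there, and it expected the hydroxyl hydrogen to be stretched away from its oxygen toward nitrogen.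

Now the structures themselves. The reactants are `O1[CH2:9][CH:5]1[OH:7]` and `[N:6]#[N:2]`, and the product is the single molecule `O([CH2:9]/[N:6]=[N:2]\[H])[CH:5]=[O:7]`. In the reactant, C9 and C5 are the two carbons of a three-membered ring, and C5 carries the hydroxyl group made of O7 and H7. Set beside the product, four bonds differ as drawn. C9-C5 breaks and O7-H7 breaks. C9-N6 forms and N2-H7 forms. The ring oxygen stays bonded to both carbons, so the product is an open chain. The reacting atoms C9, C5, O7, H7, N2 and N6 form a ring of six atoms at the transition state.

What does that ring look like in the calculation? The saddle point shows lengths of 1.11 Å for N2-H7 and 2.02 Å for C9-N6 and 1.47 Å for O7-H7 and 1.94 Å for C9-C5 at the transition state. To ask how far each bond has changed we need a yardstick: charges are IAO charges and bond orders are Wiberg bond orders in the IAO basis, at B3LYP-D3(BJ)/def2-SVP on the data set's geometries. For the hydrogen between oxygen and nitrogen, O7-H7 stands at 82% of its change in bond order at the transition state, and N2-H7 stands at 80% of its change in bond order. On the carbon side, C9-C5 stands at 66% of its change in bond order, and C9-N6 stands at 47% of its change in bond order. For the two bonds that keep their atoms joined, the calculation gives C5-O7 with a bond order of 1.60 and N6-N2 with a bond order of 2.34. As an overall figure, the four forming and breaking bonds have made 69% of their change in bond order on average.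

Now the energies, and a word on conventions: energies are given in electronic energy at B3LYP-D3/TZVP in the gas phase, unless something else is named, and a barrier is counted from the separate reactants, each as the data set optimised it on its own. The energies are the RGD1 data set's own, at B3LYP-D3/TZVP; the set assigned the saddle point to this reaction with a trained classifier and reports no path followed from it at a DFT level; bond orders and charges are ours, at B3LYP-D3(BJ)/def2-SVP on the data set's geometries. For the forward direction the calculation gives a 69.9 kcal/mol barrier in electronic energy at B3LYP-D3/TZVP in the gas phase (above the separate reactants, each as the data set optimised it on its own). Between the two sides it gives a reaction energy of 23.0 kcal/mol in electronic energy at B3LYP-D3/TZVP in the gas phase (between the molecules of the two sides, each as the data set optimised it on its own). For the way back it gives a reverse barrier of 46.9 kcal/mol in electronic energy at B3LYP-D3/TZVP in the gas phase (above the product as the data set optimised it on its own).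

That leaves the verdicts, item by item. On the height of the barrier: the blind forecast of 72.0 kcal/mol for the barrier in electronic energy at B3LYP-D3/TZVP in the gas phase (above the separate reactants, each as the data set optimised it on its own) came out 2.1 kcal/mol too high. On the position of the saddle point: the blind forecast that the transition state would be late holds: this is a late transition state. On the bond from oxygen to hydrogen: the blind forecast of 1.30 Å for O7-H7 at the transition state came out 0.17 Å too short. On the ring bond between the two carbons: the forecast of 2.05 Å for C9-C5 came out 0.11 Å too long, which counts as a hit.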